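Question: for the fragmentation `[H]/N=[CH:4]\[C@H:6](C)[C@H:2](C)[OH:1]>>C/[CH:2]=[CH:6]\C.[H]/N=[CH:4]\[OH:1]`, how far does the computed barrier depend on the level at which the energy is evaluated?

Answer. The bonds come before any energy. C4-O1 forms. C6-C4 breaks, and C2-O1 breaks as well. C2-C6 rises to a double bond. In the reactant `[H]/N=[CH:4]\[C@H:6](C)[C@H:2](C)[OH:1]` the hydroxyl oxygen O1 sits on C2, C2 is bonded to C6, and C6 carries the imine carbon C4. The oxygen is handed from C2 to C4 while C4 is released from C6. What remains of the carbon chain is the alkene `C/[CH:2]=[CH:6]\C`, and the imine carbon leaves with the hydroxyl group as `[H]/N=[CH:4]\[OH:1]`. At the saddle point the reacting atoms O1, C2, C6 and C4 form a ring of four atoms.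

The saddle point and the minima on both sides of it were optimised at B3LYP-D3(BJ)/def2-SVP in the gas phase. Each of the other levels is a single point on these geometries. A convention is needed here: what follows is electronic energy at B3LYP-D3(BJ)/def2-SVP in the gas phase wherever nothing else is named, with each barrier counted from the minimum at the reactant end of the path.

Three questions are open. What does leaving out the dispersion correction do to the barrier? What does each of the two other levels do to it? How high is the barrier at each level?

The shifts are taken one level after another, starting from the level of the geometry. For the uncorrected variant, in electronic energy in the gas phase, the change from B3LYP-D3(BJ)/def2-SVP to B3LYP/def2-SVP//B3LYP-D3(BJ)/def2-SVP moves the barrier, counted from the minimum at the reactant end of the path, by 0.0 kcal/mol, which counts as about the same. For the next level the answer is that, in electronic energy in the gas phase, the change from B3LYP-D3(BJ)/def2-SVP to M06-2X/def2-TZVP//B3LYP-D3(BJ)/def2-SVP raises the barrier, counted from the minimum at the reactant end of the path, by 6.5 kcal/mol. For the last one, in electronic energy in the gas phase, the change from B3LYP-D3(BJ)/def2-SVP to ωB97M-V/def2-TZVP//B3LYP-D3(BJ)/def2-SVP raises the barrier, counted from the minimum at the reactant end of the path, by 4.9 kcal/mol.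

Now the barriers themselves, in the same order of levels. For this four-atom exchange, with the saddle point and the minima on both sides kept as optimised at B3LYP-D3(BJ)/def2-SVP, the barrier in electronic energy above the minimum at the reactant end of the path in the gas phase comes to 72.0 kcal/mol at B3LYP-D3(BJ)/def2-SVP, 72.0 kcal/mol at B3LYP/def2-SVP, 78.5 kcal/mol at M06-2X/def2-TZVP and 76.8 kcal/mol at ωB97M-V/def2-TZVP.

The reaction energies belong in a paragraph of their own. Between `[H]/N=C\[C@H](C)[C@H](C)O` and the two fragments, the optimisation level yields a reaction energy in electronic energy between the minima at the two ends of the path at B3LYP-D3(BJ)/def2-SVP in the gas phase that comes to 4.4 kcal/mol. The single point next in the order has a reaction energy in electronic energy between the minima at the two ends of the path at B3LYP/def2-SVP//B3LYP-D3(BJ)/def2-SVP in the gas phase that comes to 2.9 kcal/mol. Then comes a reaction energy in electronic energy between the minima at the two ends of the path at M06-2X/def2-TZVP//B3LYP-D3(BJ)/def2-SVP in the gas phase that comes to 6.7 kcal/mol. The series closes with a reaction energy in electronic energy between the minima at the two ends of the path at ωB97M-V/def2-TZVP//B3LYP-D3(BJ)/def2-SVP in the gas phase that comes to 7.3 kcal/mol.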